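Looking at the two molecules on the board, the forecaster thought at once of a four-centre swap. The forecaster pictured the acyl carbon handing its peroxy oxygen across while it would pick up the carbonyl oxygen of the other molecule. Let us fix the names before we go on: partner A is `N[CH:3]=[O:8]`, which bears C3 and O8, and partner B is `C[C:6](=O)[O:7]O`, which bears C6 and O7. As drawn, C6-O7 breaks, O7-C3 forms, C6-O8 forms, and C3-O8 drops to a single bond. Nothing leaves; every atom of the two molecules ends up in `CC(=O)OC(N)OO`.

The forecaster reasoned that the four atoms would have to close a cramped ring with poor orbital alignment. It reasoned that the departing oxygen would have to turn nucleophile just as the other oxygen attacks the acyl carbon. The amino group was expected to help, since its lone pair could spread the positive charge that should build on the neighbouring carbon. The methyl group, in the forecaster's view, would do next to nothing. With no proton shuttle at hand in the gas phase, the forecaster expected the climb to stay costly. On geometry, the forecaster argued that bond making and bond breaking should be roughly balanced. Both partial bonds to the peroxy oxygen should then be stretched to intermediate lengths, and the forecaster concluded that the saddle point would lie midway between the two ends.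

Now we go to the computed saddle point, where the reacting atoms form a ring of four atoms. We begin with the new bond to the formamide carbon, and the optimised structure has O7-C3 measuring 1.97 Å at the transition state. The forecast of 1.95 Å for O7-C3 was 0.02 Å too short, which counts as a hit. Next we look at the bond that the acyl carbon gives up, and here we find C6-O7 measuring 1.77 Å. For this bond, the forecast of 1.85 Å for C6-O7 was 0.08 Å too long, which counts as a hit. The remaining new bond of the ring completes the geometry: C6-O7 at the transition state, 1.77 Å, is longer than C6-O8, 1.59 Å.

How far has each bond come? A word on definitions: the charges are IAO charges and the bond orders are of Wiberg's kind, in the IAO basis, at B3LYP-D3(BJ)/def2-SVP. For the two bonds at the acyl carbon, C6-O8 has covered 56% of the way to its product bond order at the transition state, and C6-O7 has covered 55% of the way to its product bond order. At the formamide carbon, O7-C3 has covered 33% of the way to its product bond order. Over the whole ring, on average the three forming and breaking bonds stand at 48% of their change in bond order. On where the saddle point lies along the path, the blind forecast that the transition state would be central holds: the transition state is central.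

How high is the climb? We set the convention down on the board: what follows is electronic energy at ωB97M-V/def2-TZVP on geometries from B3LYP-D3(BJ)/def2-SVP in the gas phase wherever nothing else is named, with each barrier counted from the separated molecules. We can split the cost at the level of the geometry, where the 11.7 kcal/mol of electronic energy to distort partner A, the 47.8 kcal/mol of electronic energy to distort partner B and the electronic interaction energy of -25.5 kcal/mol between them add up to the barrier of 34.0 kcal/mol in electronic energy above the separated molecules at B3LYP-D3(BJ)/def2-SVP in the gas phase. With the other functional on the same geometry we get a 39.0 kcal/mol barrier in electronic energy above the separated molecules at M06-2X/def2-TZVP//B3LYP-D3(BJ)/def2-SVP in the gas phase. At our reference level the calculation gives a 37.7 kcal/mol barrier in electronic energy above the separated molecules at ωB97M-V/def2-TZVP//B3LYP-D3(BJ)/def2-SVP in the gas phase. The blind forecast of 40.0 kcal/mol for the barrier in electronic energy above the separated molecules at ωB97M-V/def2-TZVP//B3LYP-D3(BJ)/def2-SVP in the gas phase was 2.3 kcal/mol too high.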